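`COC(=O)c1ccc([C@@:2]2(C)[CH2:8][CH:1]=[N:5]2)cc1>>COC(=O)c1ccc(/[C:2](C)=[N:5]/[CH:1]=[CH2:8])cc1`

`CC(=O)O[C@:2]1(C)[CH2:8][CH:1]=[N:5]1>>CC(=O)O/[C:2](C)=[N:5]/[CH:1]=[CH2:8]`

The pair shown is made of two reactions of a single class: from left to right as drawn, a four-electron ring opening of a 1-azetine each time.

Both left-hand sides hold a four-membered ring of one nitrogen and three carbons. In that ring, C1 carries a double bond to N5 and a single bond to the methylene carbon C8, and C2 closes the ring through single bonds to C8 and N5. C2 also bears a methyl group and one other group. Both right-hand sides are open chains with the atom sequence C8, C1, N5, C2. C8-C2 breaks, and with it the ring is gone. C8-C1 rises to a double bond. N5-C2 rises to a double bond. C1-N5 drops to a single bond. The right-hand side therefore has a vinyl group on N5, and C2 is an imine carbon. The one group that changes from member to member is the other group on C2, an atom whose bonds change, and it stands on C2 on both sides. In the 4-(methoxycarbonyl)phenyl member, C2 is bonded to a carbon of a benzene ring, and the methyl ester group sits at the ring position opposite that carbon. In the acetoxy member, C2 is bonded to the oxygen of the acetoxy group, and the carbonyl carbon of that group lies one atom beyond this oxygen.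

The level B3LYP-D3(BJ)/def2-SVP and the gas phase are common to the four reaction energies; one definition serves both members: right-hand side less left-hand side, taken between the reactant and the product, each at its lowest located minimum; a difference of 1.0 kcal/mol or less is too close to call; above that, the lower reaction energy is the more negative or less positive one; reactants and products keep the structures optimised at B3LYP-D3(BJ)/def2-SVP, where their harmonic frequencies are computed as well; in the zero-point-corrected energy each molecule's electronic energy is raised by the zero-point energy of its harmonic vibrations.

In electronic energy the 4-(methoxycarbonyl)phenyl member shows a reaction energy of -12.1 kcal/mol, the acetoxy member one of -10.4 kcal/mol; the two differ by 1.7 kcal/mol, with the 4-(methoxycarbonyl)phenyl member the lower.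

The reaction energies in the zero-point-corrected energy are -12.8 kcal/mol (the 4-(methoxycarbonyl)phenyl member) and -11.6 kcal/mol (the acetoxy member): a difference of 1.2 kcal/mol, and the 4-(methoxycarbonyl)phenyl member lies lower.

On paper, the acetoxy member's reaction forwards and the 4-(methoxycarbonyl)phenyl member's backwards add up to an exchange, whose energy is the acetoxy member's reaction energy less the 4-(methoxycarbonyl)phenyl member's.

The 4-(methoxycarbonyl)phenyl member's reaction energy shifts by -0.7 kcal/mol between electronic energy and the zero-point-corrected energy; the acetoxy member's shifts by -1.2 kcal/mol; the difference was +1.7 kcal/mol and becomes +1.2 kcal/mol: a change of 0.5 kcal/mol.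

The count for this class covers 313 pairs built from 264 reactions: the median shift of a reaction energy is 0.9 kcal/mol in size, the median change of a difference 0.2 kcal/mol; eight in ten differences change by 0.3 kcal/mol or less; ranking is possible in electronic energy for 232 pairs: in the zero-point-corrected energy the ranking comes out the same in 228, opposite in none, too close to call in 4; this pair is part of that count.

Given a further pair from this class, the difference in electronic energy serves as the estimate in the zero-point-corrected energy, to within 0.3 kcal/mol eight times out of ten; of the 232 ranked pairs the ranking survives in 228; single reaction energies are shifted at least twice as much, 0.9 kcal/mol against 0.2 kcal/mol in the median; the 0.3 kcal/mol reflects how the differences scatter, not how accurate the harmonic treatment is.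

In this pair the difference changes by 0.5 kcal/mol, outside the rule's 0.3 kcal/mol; the ranking is the same both times: the 4-(methoxycarbonyl)phenyl member lies lower in electronic energy and in the zero-point-corrected energy.

How often such an estimate holds was counted on some computed cases of the class; for further cases it may hold less often.

On the same geometries the more reliable ωB97M-V/def2-TZVP gives electronic reaction energies of -4.9 kcal/mol for the 4-(methoxycarbonyl)phenyl member and -4.7 kcal/mol for the acetoxy member. By those values the two reaction energies are too close to rank. With zero-point energy, by the same corrections as above, they become -5.6 kcal/mol for the 4-(methoxycarbonyl)phenyl member and -5.9 kcal/mol for the acetoxy member, so there the two reaction energies are too close to rank.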